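`C/[N+:1]([CH2-:3])=[CH:9]/[C:6](C)=O.CS[C:8]#[C:2]C`

Which bonds have to be made and broken among C2, C3, C8 and C9 in `C/[N+:1]([CH2-:3])=[CH:9]/[C:6](C)=O.CS[C:8]#[C:2]C>>CS[C:8]1=[C:2](C)[C@@H:9]([C:6](C)=O)[N:1](C)[CH2:3]1`?

The step drawn here, read from left to right, is a 1,3-dipolar cycloaddition of an azomethine ylide to an alkyne.

Two bonds form: C9-C2 and C3-C8. None breaks. C2-C8 is triple in the alkyne and double in the product, and the double bond from N1 to C9 is a single bond in the product.

What sits at the reacting atoms? In the ylide, N1 carries a formal positive charge and a methyl group. C3 is a methylene end with a formal negative charge. C9 holds one hydrogen and an acetyl group, attached through C6. In the alkyne, C8 bears a methylthio group and C2 bears a methyl group.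

What does the product look like? It is a neutral molecule with a ring of five atoms, running N1, C3, C8, C2, C9. C9 is a stereocentre in this ring, and the drawing gives it one configuration.

Barriers are heights above the separated molecules; the structures are the gas-phase ones throughout, and a solvent model is laid on them in single-point calculations; all barriers rest on electronic energies from B3LYP-D3(BJ)/def2-SVP.

For this step a barrier of 2.1 kcal/mol in the gas phase stands beside one of 4.7 kcal/mol in a conductor-like polarizable continuum model of acetonitrile; that makes a shift of +2.6 kcal/mol.

With 142 steps of this class counted, the median of the shifts is +2.6 kcal/mol, and +1.8 kcal/mol to +3.2 kcal/mol is the span of eight in ten; this step, itself counted, lies within that span.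

For a further step that belongs to this class, add 2.6 kcal/mol to its barrier in the gas phase to estimate the one in the conductor-like model of acetonitrile; the margin on that is 0.8 kcal/mol (so far does the span reach from its median); the margin is on the shift alone, not on how true the continuum model is.

For the step at hand, 2.1 kcal/mol plus 2.6 kcal/mol gives 4.7 kcal/mol, the very value computed in the conductor-like model of acetonitrile, to the tenth; without the 2.6 kcal/mol of the rule the gap is 2.6 kcal/mol.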